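Which bonds have to be made and broken in `C[C:6](=[C:5]=O)/[C:8](C)=[CH:1]/C>>C[C@@:6]12[C:5](=O)[C@:8]1(C)[C@H:1]2C`, and what barrier does the calculation give for this step?

The steps classed with this one are steps that start from one molecule, taken from a public data set and computed anew; they share one pattern of bonds with it: two carbon-carbon bonds form and two carbon-carbon double bonds become single bonds. The sorting looks at the changing bonds and at which of them share an atom, at nothing beyond in the molecule; the members hold up to 9 non-hydrogen atoms.

C6-C1 and C8-C5 are the two new bonds, and no bond breaks outright. C6-C5 drops to a single bond, and C8-C1 drops to a single bond. The reactant is an open-chain vinylketene with no ring. C5 is the central ketene carbon, double-bonded to oxygen and to C6. C6 bears a methyl group and is joined by a single bond to C8, which bears a methyl group of its own and is double-bonded to C1. C1 carries one hydrogen and a methyl group. The product is a bicyclic ketone in which two three-membered rings share the bond between C6 and C8, one ring closing through C5 and the other through C1. C5 is now a carbonyl carbon bonded to C6 and C8. C6 and C8 each have four carbon neighbours, one of them a methyl group. C1 now bears its hydrogen, its methyl group, and bonds to C6 and C8. The drawing fixes the configuration at C1, C6 and C8.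

Geometries from B3LYP-D3(BJ)/def2-SVP; on them electronic energies in the gas phase, barriers from the minimum at the reactant end of the path. The barrier of this step: 58.2 kcal/mol at M06-2X/def2-TZVP; 59.0 kcal/mol at ωB97M-V/def2-TZVP; the move, +0.8 kcal/mol. Eight of ten of the 53 steps of its class computed alike show a move between -2.1 kcal/mol and +1.3 kcal/mol, with a median of -0.8 kcal/mol: this step lies inside that span. Here the allowance outweighs the class's median move, -0.8 kcal/mol; what carries over to a next step computed alike is the barrier at M06-2X/def2-TZVP plus the class's median, with an allowance of 2.1 kcal/mol, as an estimate of the barrier at ωB97M-V/def2-TZVP: the sum lay that near in eight of ten or more of the steps counted. With nothing added this step's barriers at M06-2X/def2-TZVP and at ωB97M-V/def2-TZVP lie 0.8 kcal/mol apart; once the median is added the distance is 1.6 kcal/mol (the sum: 57.4 kcal/mol): within the allowance; on this step the median added makes the miss larger, not smaller. The 53 steps counted include this step.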